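The dimethylcarbamoyl member is drawn as `CS[C:8](=[S:9])[O:1][C:7]1(C(=O)N(C)C)CC[CH2:3]1>>CS[C:8]([SH:9])=[O:1].CN(C)C(=O)[C:7]1=[CH:3]CC1`, and the dimethoxymethyl member as `COC(OC)[C:7]1([O:1][C:8](SC)=[S:9])CC[CH2:3]1>>COC(OC)[C:7]1=[CH:3]CC1.CS[C:8](=[O:1])[SH:9]`. The two reactions shown share their class: either one, taken from left to right as drawn, is a Chugaev elimination.

Common to both reactions is the four-membered carbon ring of the left-hand side, in which C7 and its neighbour C3 are bonded, C3 bears H3 and C7 bears O1; O1 is bonded to C8, and C8 carries a methylthio group and a double bond to S9. On the right-hand side of each reaction stand two molecules. One is a cyclobutene with a double bond between C3 and C7; in the other, C8 carries the methylthio group, a double bond to O1 and a bond to S9, and S9 bears the former H3. In both reactions the new bond is H3-S9, while H3-C3 and C7-O1 are lost. C3-C7 rises to a double bond, O1-C8 rises to a double bond, and C8-S9 drops to a single bond. The one group that is changed is a dimethylcarbamoyl group in the dimethylcarbamoyl member and a dimethoxymethyl group in the dimethoxymethyl member. It stands directly on C7, an atom whose bonds change, on both sides: on the left-hand side C7 also holds O1, and on the right-hand side C7 is a carbon of the ring double bond.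

The same structures, those optimised in the gas phase, are used in both media; lower means more negative or less positive, and a lower member is named only where the two differ by more than 1.0 kcal/mol; the reaction energies compared are electronic ones, from the single level B3LYP-D3(BJ)/def2-SVP; either member's reaction energy is a difference between the separate, relaxed molecules of the two sides: right-hand side less left-hand side. For the reaction energy in the gas phase the calculation returns 17.0 kcal/mol for the dimethylcarbamoyl member and 20.7 kcal/mol for the dimethoxymethyl member: a difference of 3.7 kcal/mol, and the dimethylcarbamoyl member lies lower. The dimethylcarbamoyl member's reaction energy in a conductor-like polarizable continuum model of acetonitrile amounts to 14.8 kcal/mol, the dimethoxymethyl member's to 19.3 kcal/mol: the dimethylcarbamoyl member is lower in reaction energy by 4.5 kcal/mol. The dimethoxymethyl member's reaction energy less the dimethylcarbamoyl member's equals the energy of an exchange on paper, in which the dimethoxymethyl member's reaction runs forwards and the dimethylcarbamoyl member's backwards. On going from the gas phase to the conductor-like model of acetonitrile the reaction energy of the dimethylcarbamoyl member shifts by -2.2 kcal/mol, the one of the dimethoxymethyl member by -1.4 kcal/mol; that takes the difference from +3.7 kcal/mol to +4.5 kcal/mol: a change of 0.8 kcal/mol. In this class, where 75 pairs of 92 reactions are counted, by size, reaction energies shift by 0.9 kcal/mol in the median and differences change by 0.5 kcal/mol; eight in ten differences change by no more than 1.0 kcal/mol; for the 61 pairs that can be ranked in the gas phase, the ranking in the conductor-like model of acetonitrile is the same in 57, reversed in none and too close to call in 4; this pair was itself counted. For a pair of the class that was not counted, carry the difference in the gas phase over unchanged; eight times out of ten the difference in the conductor-like model of acetonitrile lies within 1.0 kcal/mol of that; the ranking is kept in 57 of 61 ranked pairs; the 0.5 kcal/mol of a difference compares with 0.9 kcal/mol for a reaction energy on its own: larger, though not double; what is measured is the change of medium, not the error of the continuum model. Held against that rule, this pair's difference changes by 0.8 kcal/mol, within the rule's 1.0 kcal/mol; and the dimethylcarbamoyl member keeps the lower reaction energy from the gas phase to the conductor-like model of acetonitrile.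

How often such an estimate holds was counted on some computed cases of the class; for further cases it may hold less often.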